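`[CH:7]#[N+:6][CH2-:1].CS/[CH:3]=[CH:9]/C`

The bonds to be made are C7-C3 and C1-C9, and none has to be broken, in this reaction: `[CH:7]#[N+:6][CH2-:1].CS/[CH:3]=[CH:9]/C>>CS[C@H:3]1[CH:7]=[N:6][CH2:1][C@@H:9]1C`. The step drawn here, read from left to right, is a 1,3-dipolar cycloaddition of a nitrile ylide to an alkene.

What does each molecule bring to these bonds? In the ylide, C7 carries one hydrogen, N6 stands in the middle with a formal positive charge, and C1 is a methylene end with a formal negative charge. In the alkene, C3 carries a methylthio group and one hydrogen, C9 carries a methyl group and one hydrogen, and the two groups stand trans across the double bond.

What does the product look like? C3-C9 drops to a single bond, N6-C7 drops from a triple to a double bond, and a neutral five-membered ring of C3, C7, N6, C1 and C9 results. C3 and C9 are its two stereocentres.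

Barriers are heights above the separated molecules; the structures are the gas-phase ones throughout, and a solvent model is laid on them in single-point calculations; the level is B3LYP-D3(BJ)/def2-SVP throughout, and the kind of energy is electronic. For this step a barrier of 8.7 kcal/mol in the gas phase stands beside one of 9.9 kcal/mol in a conductor-like polarizable continuum model of toluene, a shift of +1.2 kcal/mol with the change of medium. In the class as counted, 166 steps, this change of medium moves the barrier by +1.0 kcal/mol in the median; +0.5 kcal/mol to +1.5 kcal/mol covers eight of ten steps; this step is one of the counted; it lies within that span. Should a further step of the class come up, its barrier in the gas phase plus 1.0 kcal/mol stands for the one in the conductor-like model of toluene, in most cases within 0.5 kcal/mol (so far does the span reach from its median); that margin is on the change of medium alone. Carried out on this step, the rule gives 8.7 kcal/mol plus 1.0 kcal/mol, that is 9.7 kcal/mol, and the calculation in the conductor-like model of toluene has 9.9 kcal/mol; the two lie 0.2 kcal/mol apart, inside the margin; without the 1.0 kcal/mol of the rule the gap is 1.2 kcal/mol.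

How often such an estimate holds was counted on some computed cases of the class; for further cases it may hold less often.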